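How does the oxygen of this peracid get onto the ring nitrogen, and how high is the climb?

Let us take it slowly and start from the drawing. The reaction is `Cc1cc(C(=O)C(F)(F)F)c[n:8]c1.C[C:5](=[O:3])[O:2][OH:1]>>Cc1cc(C(=O)C(F)(F)F)c[n+:8]([O-:1])c1.C[C:5]([OH:3])=[O:2]`. On the left, N8 is a ring atom bonded to two ring carbons. The ring also carries a methyl group and a trifluoroacetyl group, and each stands on a ring carbon one atom removed from N8. In the peracid, O1 bears H1 and is bonded to O2, O2 is bonded to C5, and C5 carries the carbonyl oxygen O3 and a methyl group. On the right, O1 is bonded to N8 and the former H1 is bonded to O3. So two bonds must form, N8-O1 and H1-O3, and two must break, O1-H1 and O1-O2. In the same drawing, C5-O3 drops to a single bond and O2-C5 rises to a double bond.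

The step drawn here, read from left to right, is an oxidation of a pyridine at nitrogen to its N-oxide by a peracid.

One would expect the lone pair of N8 to attack O1 and to push electrons into O1-O2. The forecaster reasoned that the proton would pass to O3 once O1-O2 was largely broken. It concluded that N8-O1 would change before H1-O3. The forecaster pictured a path in two stages, with oxygen transfer and then a proton relay. It judged that the transition state would be central. The forecaster thought that the trifluoroacetyl group would make N8 a poorer nucleophile and that the barrier should be raised by it.

Now we need a common footing for the numbers. Unless something else is named, an energy here is an electronic energy at B3LYP-D3(BJ)/def2-SVP in the gas phase and a barrier is counted from the complex of the two partners. By bond order is meant the Wiberg bond order in the IAO basis.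

Where does the transition state lie? The transition state comes at 48% of the stretch of the path in which the bonds change. For N8-O1 and O1-O2 in particular, the calculation finds that the point at 48% of the stretch of the path in which the bonds change has an electronic energy at B3LYP-D3(BJ)/def2-SVP in the gas phase of 27.7 kcal/mol above the complex of the two partners, with 1.79 Å for N8-O1 (bond order 0.51), 1.56 Å for H1-O3 (0.19), 1.02 Å for O1-H1 (0.67), 1.91 Å for O1-O2 (0.44). On its position, the blind forecast that the transition state would be central does not hold: the four forming and breaking bonds have made 32% of their change in bond order at the transition state, on average: by that measure (under 40% early, over 60% late) it is early; where it lies on the way, in per cent of the stretch, is another measure.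

Do the bonds change together or one after the other? Along the path O1-O2 changes before H1-O3, and along the path N8-O1 changes before O1-H1. The blind forecast that N8-O1 would change before H1-O3 along the path has the numbers leaning in its favour: they put N8-O1 ahead at the transition state, though not by enough on every measure for a firm call. For the shape of the path, the forecast that the path would run in two stages does not hold: the path has a single stage.

How high is the climb to that saddle point? The calculation gives a barrier that comes to 33.3 kcal/mol in electronic energy above the complex of the two partners at ωB97M-V/def2-TZVP//B3LYP-D3(BJ)/def2-SVP in the gas phase. The path itself carries a barrier that comes to 27.7 kcal/mol in electronic energy above the complex of the two partners at B3LYP-D3(BJ)/def2-SVP in the gas phase. The blind forecast of 21.0 kcal/mol for the barrier in electronic energy above the complex of the two partners at B3LYP-D3(BJ)/def2-SVP in the gas phase turned out 6.7 kcal/mol too low.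

Then, for O1-H1 and H1-O3, the point at 99% of the stretch of the path in which the bonds change has an electronic energy at B3LYP-D3(BJ)/def2-SVP in the gas phase of 4.0 kcal/mol below the complex of the two partners, with 1.37 Å for N8-O1 (bond order 1.15), 1.02 Å for H1-O3 (0.66), 1.52 Å for O1-H1 (0.19), 2.29 Å for O1-O2 (0.02). At 99% of that stretch the path is not yet at its end: the energy there lies 26.0 kcal/mol above the minimum at the product end of the path. The calculation arrives at a reaction energy that comes to -30.0 kcal/mol in electronic energy between the minima at the two ends of the path at B3LYP-D3(BJ)/def2-SVP in the gas phase.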